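In `[CH:2]#[N+:1][CH2-:6].COC(OC)[C:5]#[CH:3]>>COC(OC)[C:5]1=[CH:3][CH2:6][N:1]=[CH:2]1`, the bonds to be made are C2-C5 and C6-C3. As drawn, from left to right, this step is a 1,3-dipolar cycloaddition of a nitrile ylide to an alkyne. No pair of bonded atoms is separated in the drawing; what gives way is multiple bonding. The ylide is a chain of three heavy atoms. C2, which carries one hydrogen, is joined by a triple bond to N1, which bears the formal positive charge. N1 is joined by a single bond to C6, a methylene carbon with the formal negative charge. In the alkyne, the terminal carbon C3 carries one hydrogen. Its partner C5 carries a dimethoxymethyl substituent, a carbon with one hydrogen and two methoxy groups. C5-C3 is a triple bond in the alkyne and a double bond in the product. The product is a neutral five-membered ring with one nitrogen and no formal charges. In that ring, C2 is doubly bonded to N1, C6 stands as a methylene between N1 and C3, and C5 stands between C2 and C3. No structure was relaxed in a solvent model: each such model acts on the gas-phase geometries as they are; all barriers rest on electronic energies from B3LYP-D3(BJ)/def2-SVP; a barrier is counted from the separated molecules. For this step a barrier of 4.3 kcal/mol in the gas phase stands beside one of 5.5 kcal/mol in a conductor-like polarizable continuum model of toluene; the shift with the change of medium is +1.2 kcal/mol. Taking the 305 counted steps of the class together, this change of medium moves the barrier by +1.0 kcal/mol in the median; +0.6 kcal/mol to +1.4 kcal/mol covers eight of ten steps; this step, itself counted, lies within that span. When a further step of the class is taken up, the barrier in the conductor-like model of toluene is estimated as the one in the gas phase plus 1.0 kcal/mol, plus or minus 0.4 kcal/mol (so far does the span reach from its median); such a margin leaves the continuum model's own error aside. This step's barrier by the rule is 4.3 kcal/mol plus 1.0 kcal/mol, which is 5.3 kcal/mol; the calculation in the conductor-like model of toluene gives 5.5 kcal/mol, a distance of 0.2 kcal/mol, inside the margin; the barrier in the gas phase, left as it is, lies 1.2 kcal/mol from the value computed in the conductor-like model of toluene.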